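The groups on the reacting atoms can be read straight off the drawing: `C/[CH:2]=[CH:8]/[CH2:3][SiH2:9]c1ccc(C(F)(F)F)cc1>>C[C@H:2]([CH:8]=[CH2:3])[SiH2:9]c1ccc(C(F)(F)F)cc1`. On the left, the methylene carbon C3 is bonded to the silicon atom Si9 on one side and to the alkene carbon C8 on the other. C8 bears one hydrogen and is double-bonded to C2, and C2 bears one hydrogen and a methyl group. The double bond is drawn trans. Si9 carries two hydrogens and a benzene ring, and that ring has a trifluoromethyl group at the position para to silicon. As drawn, from left to right, this step is a 1,3-silyl shift of an allylsilane.

Four bonds change, and all of them lie within the unit made up of Si9, C3, C8 and C2. Silicon changes its carbon partner from one end of the three-carbon allyl unit to the other. Si9-C3 breaks and Si9-C2 forms. C3-C8 rises to a double bond, and C8-C2 drops to a single bond. The three carbons C3, C8 and C2 remain linked in the same sequence. No bond to hydrogen changes, and the methyl group remains on C2. The silyl group keeps its two hydrogens and its substituted benzene ring.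

The product has a new silicon-carbon bond at C2 and a new terminal double bond between C8 and the methylene end C3. C2 now bears silicon, methyl, hydrogen and that vinyl group. These are four different groups, so C2 is a stereocentre, and the product is drawn as one enantiomer. The reactant as drawn has no stereocentre.

Counted from the reactant at its lowest located minimum: electronic energies, gas phase, geometries from B3LYP-D3(BJ)/def2-SVP throughout. From B3LYP/def2-SVP to B3LYP-D3(BJ)/def2-SVP this step's barrier goes from 49.1 kcal/mol to 48.8 kcal/mol: by -0.3 kcal/mol. The class's own record, 138 steps computed alike: a median move of -1.6 kcal/mol, eight of ten from -2.6 kcal/mol to -0.4 kcal/mol: this step lies over the upper end of that span. In eight of ten or more of these steps the class's median, added to the barrier at B3LYP/def2-SVP, gave the barrier at B3LYP-D3(BJ)/def2-SVP to within 1.2 kcal/mol: on a next step of the class computed alike allow for that much. On this step itself 49.1 kcal/mol with the median added gives 47.5 kcal/mol, 1.3 kcal/mol from the 48.8 kcal/mol at B3LYP-D3(BJ)/def2-SVP: outside that allowance; without the median added the miss is 0.3 kcal/mol; this step is itself among the 138 steps counted.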